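Take the drawn reaction before trusting any number: `[CH:4]#[N+:2][S-:8].CC(C)OC(=O)[CH:7]=[CH2:1]>>CC(C)OC(=O)[C@H:7]1[CH:4]=[N:2][S:8][CH2:1]1`. That is the isopropyl member. In the benzyl member the ester is `C=CC(=O)OCc1ccccc1`, and the other reactant, `C#[N+][S-]`, stays as it is.

What sits on the reacting atoms? C7 carries the ester group, C1 is a bare methylene end, and C4 and S8 are the two ends of the other reactant, joined through N2. C4-C7 and S8-C1 form, and C7-C1 drops to a single bond. C4-N2 is drawn triple on the left and double on the right. The product, `CC(C)OC(=O)[C@H]1C=NSC1`, is a five-membered ring.

The one change is the alkyl group on the ester oxygen, isopropyl or benzyl. It sits on no atom that gains or loses a bond, and on no neighbour of one: the carbonyl carbon and the ester oxygen stand between it and C7.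

What has to be known, then? Does a group at that distance touch the barrier at all? If it does, does anything show at C4-C7, beside the ester group, or at S8-C1, at the other end of the molecule?

Terms before numbers: energies are given in electronic energy at ωB97M-V/def2-TZVP//B3LYP-D3(BJ)/def2-SVP in the gas phase, unless something else is named, and a barrier is counted from the separated molecules. On the barrier itself, from the isopropyl member to the benzyl member the barrier in electronic energy above the separated molecules at ωB97M-V/def2-TZVP//B3LYP-D3(BJ)/def2-SVP in the gas phase goes down by 2.1 kcal/mol, from 4.7 kcal/mol to 2.6 kcal/mol.

A barrier alone names no place in the molecule, and the place is the next thing to ask for. What do the two transition states look like? Charges are IAO charges and bond orders are Wiberg bond orders in the IAO basis, at B3LYP-D3(BJ)/def2-SVP. On their position along the path, the transition state is early in both members.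

The bond to ask about now is C4-C7, on the carbon that bears the ester group. The optimised structures have C4-C7 at 2.28 Å and S8-C1 at 2.69 Å at the transition state of the isopropyl member and C4-C7 at 2.27 Å and S8-C1 at 2.63 Å at the transition state of the benzyl member. The two members are about the same in the C4-C7 distance, the charge on C4, the charge on S8, the charge on C7 and the charge on C1, all at the transition state.

Now the other new bond, at the methylene end: S8-C1 at the transition state of the isopropyl member, 2.69 Å, is longer than that bond at the transition state of the benzyl member, 2.63 Å.

How evenly do the two new bonds change in the isopropyl member? S8-C1 and C4-C7 are about equally far along at the transition state of the isopropyl member.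

Where does the step end, and is that end shared by both members? The reaction energy in electronic energy between the separate, relaxed molecules of the two sides at ωB97M-V/def2-TZVP//B3LYP-D3(BJ)/def2-SVP in the gas phase for the isopropyl member, -52.1 kcal/mol, and that for the benzyl member, -52.2 kcal/mol, are about the same.

What of the barrier with the energies that come with the geometries? The barrier in electronic energy above the separated molecules at B3LYP-D3(BJ)/def2-SVP in the gas phase for the isopropyl member, 0.8 kcal/mol, is higher than that for the benzyl member, -1.3 kcal/mol.

Does the S8-C1 distance at the transition state go along with the barrier in this pair?

In this pair the lower barrier in electronic energy above the separated molecules at ωB97M-V/def2-TZVP//B3LYP-D3(BJ)/def2-SVP in the gas phase goes with the shorter S8-C1 distance at the transition state.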